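In `CCC/[C:8](C)=[S+:6]/[O-:4].C1COC([C:5]#[CH:9])O1>>CCC[C@:8]1(C)[S:6][O:4][C:5](C2OCCO2)=[CH:9]1`, the reacting carbon C8 of the sulfine carries a propyl group and a methyl group and is joined by a double bond to S6, which bears a formal positive charge and holds O4, which bears a formal negative charge. In the alkyne, C5 and C9 share the triple bond: C9 is the terminal carbon and carries one hydrogen, while C5 carries a five-membered cyclic acetal, attached through the ring carbon that stands between the two ring oxygen atoms. As drawn, from left to right, this step is a 1,3-dipolar cycloaddition of a sulfine (a thiocarbonyl oxide) to an alkyne. The sulfine brings three atoms to the reaction, C8, S6 and O4, and the alkyne brings two, C5 and C9. The ends of the three-atom unit are C8 and O4, and these are the atoms that meet the alkyne. Two bonds form: C8-C9 forms between the sulfine carbon and the terminal alkyne carbon, and O4-C5 forms between the sulfine oxygen and the alkyne carbon that bears the acetal. C8-S6 drops to a single bond, and C9-C5 drops to a double bond. The product is drawn with a new five-membered ring in which sulfur and oxygen are neighbours, and it carries no formal charges. C8 now bears the propyl group, the methyl group, S6 and C9, and it is a stereocentre, drawn in one configuration. C9 keeps its hydrogen, and C5 now bears O4 and the acetal ring. Gas phase, electronic energies, barriers from the complex of the two partners; the geometries come from B3LYP-D3(BJ)/def2-SVP. The barrier of this step: 21.5 kcal/mol at B3LYP-D3(BJ)/def2-SVP; 27.0 kcal/mol at ωB97M-V/def2-TZVP; the move, +5.5 kcal/mol. The 40 steps of its class computed alike show +6.9 kcal/mol in the median for that change, eight of ten between +5.9 kcal/mol and +7.6 kcal/mol: this step lies under the lower end of that span. What to allow for on a next step of this class computed alike: 1.0 kcal/mol around the barrier at B3LYP-D3(BJ)/def2-SVP with the class's median added, as in eight of ten or more of these steps. On this step itself 21.5 kcal/mol with the median added gives 28.4 kcal/mol, 1.4 kcal/mol from the 27.0 kcal/mol at ωB97M-V/def2-TZVP: outside that allowance.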